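We begin with the ring of atoms in which the bonds change, and you find those atoms in this reaction: `C/[N:8]=[CH:4]/O.C=[CH:3][O:7]C>>C=[CH:3][N:8](C)[C@H:4](O)[O:7]C`. The steps classed with this one are steps that start from two molecules, taken from a public data set and computed anew; they share one pattern of bonds with it: a carbon-nitrogen bond forms, a carbon-oxygen bond forms, a carbon-oxygen bond breaks and a carbon-nitrogen double bond becomes a single bond. The sorting looks at the changing bonds and at which of them share an atom, at nothing beyond in the molecules; the members hold up to 10 non-hydrogen atoms.

What are the two molecules, then? Take the one on the left. Its nitrogen N8 carries a methyl group and is joined by a double bond to C4, and C4 bears a hydroxyl group and one hydrogen. The other molecule is an ether. Its oxygen O7 carries a methyl group on one side and C3 on the other, and C3 is a vinyl carbon, with one hydrogen and a double bond to a methylene end. Is there a charge to keep track of? As drawn, neither molecule carries a formal charge.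

Which atoms make up the ring? At the saddle point the reacting atoms form a ring of four atoms: C3 and O7 come from the ether, C4 and N8 from the other molecule. And what changes? C3-O7 breaks, C3-N8 forms, O7-C4 forms, and C4-N8 drops to a single bond.

What is new in the product? N8 now bears the vinyl group through C3, beside its methyl group and C4. C4 now bears four different groups: its hydrogen, its hydroxyl group, N8 and the methoxy group through O7. It is drawn as a stereocentre with one definite configuration.

Both barriers count from the separated molecules, at B3LYP-D3(BJ)/def2-SVP, with geometries and harmonic frequencies of that level, as ideal gases at 298.15 K and 1 atm each; in this class two molecules meet at the saddle point. Three terms lead from the electronic barrier to the free energy of activation: zero-point energy, thermal enthalpy, and minus the temperature times the entropy, each as a change. In free energy the barrier of this step reads 74.7 kcal/mol, in electronic energy 63.5 kcal/mol: they differ by the correction, +11.2 kcal/mol. Two molecules become one unit at the saddle point, so free motion turns into vibration: the entropy term alone comes to +12.1 kcal/mol. 65 steps of the class are counted: their median correction is +12.3 kcal/mol, and four of five run from +10.7 kcal/mol to +14.0 kcal/mol; this step's correction lies inside that range. An estimate for a further step of the class: its electronic barrier and 12.3 kcal/mol on top, give or take 1.7 kcal/mol; at least four counted steps in five bear that out. For this step the sum is 75.8 kcal/mol, the computed barrier 74.7 kcal/mol: a gap of 1.1 kcal/mol, inside the margin.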